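`C[C:3]1=[CH:9][CH2:7][S:10](=O)(=O)[CH2:2][CH:1]=[C:5]1c1ccoc1>>C/[C:3]([CH:9]=[CH2:7])=[C:5](\c1ccoc1)[CH:1]=[CH2:2].O=[S:10]=O` and `C[C:3]1=[CH:9][CH2:7][S:10](=O)(=O)[CH2:2][CH:1]=[C:5]1C#N>>C/[C:3]([CH:9]=[CH2:7])=[C:5](\C#N)[CH:1]=[CH2:2].O=[S:10]=O`.

As drawn, from left to right, either reaction is a cheletropic loss of sulfur dioxide from a 2,7-dihydrothiepine 1,1-dioxide to a hexa-1,3,5-triene whose middle double bond is cis along the chain.

Start with what is the same in both. Each starting molecule is built on a seven-membered ring. Going round it: S10, C2, C1, C5, C3, C9, C7, and back to S10. S10 carries two oxygens, the ring double bonds are C5-C1 and C9-C3, and C3 carries a methyl group.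

Two bonds break, C7-S10 and C2-S10, and S10 leaves with its two oxygens. As drawn, no link appears between atoms that were apart. The drawn double bonds move along the carbon frame: C5-C1 drops to a single bond, and so does C9-C3. C7-C9 rises to a double bond, as do C3-C5 and C1-C2.

The one thing that differs is the group on C5. The 3-furyl member has a furan ring there, attached through one of its ring carbons. The cyano member has a carbon triple-bonded to nitrogen. C5 has no bond to S10, so it loses no bond outright, but it is an end of both C5-C1 and C3-C5. Counting along the ring, C5 is two bonds from C2 and three from C7.

The products are sulfur dioxide and an open chain running C2, C1, C5, C3, C9, C7, with the two methylene carbons that let go of sulfur at its ends.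

Both kinds of energy are computed on one set of geometries, optimised at B3LYP-D3(BJ)/def2-SVP, with the harmonic frequencies from there; a barrier means, for both members, the height above the reactant at its lowest located minimum; gaps of 1.0 kcal/mol or less are left uncalled; every barrier below is computed at B3LYP-D3(BJ)/def2-SVP in the gas phase; a zero-point-corrected energy holds the electronic energy and the zero-point energy of the harmonic vibrations.

In electronic energy the barrier is 22.2 kcal/mol for the 3-furyl member and 21.3 kcal/mol for the cyano member, a gap of 0.9 kcal/mol: too close to call.

The barriers in the zero-point-corrected energy are 19.4 kcal/mol for the 3-furyl member and 18.3 kcal/mol for the cyano member: the two lie 1.1 kcal/mol apart, and the cyano member has the lower barrier.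

The barriers move by -2.8 kcal/mol for the 3-furyl member and by -3.0 kcal/mol for the cyano member between electronic energy and the zero-point-corrected energy; taken as the cyano member's barrier less the 3-furyl member's, the gap is -0.9 kcal/mol in electronic energy and -1.1 kcal/mol in the zero-point-corrected energy, a move of 0.2 kcal/mol.

For the 128 pairs counted in this class, which 92 reactions make up, a barrier's move has a median size of 2.8 kcal/mol, a gap's move one of 0.1 kcal/mol, and eight of ten gaps move by no more than 0.2 kcal/mol; of the 67 pairs whose gap is called in electronic energy, the order in the zero-point-corrected energy is the same in 62, the reverse in none and too close to call in 5; this pair is among those counted.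

As for a further pair of this class, what the gap is in electronic energy serves as the estimate in the zero-point-corrected energy, and eight of ten stay within 0.2 kcal/mol of that; a single barrier is another matter: its median move, 2.8 kcal/mol, is at least twice the gap's, 0.1 kcal/mol; none of these numbers says how accurate the harmonic treatment is.

For this pair the gap's move is 0.2 kcal/mol: within the 0.2 kcal/mol that covers eight cases of ten; in electronic energy the two are too close to call; in the zero-point-corrected energy the cyano member has the lower barrier.

How often such an estimate holds was counted on some computed cases of the class; for further cases it may hold less often.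

Outside that comparison, on the same geometries, the more reliable ωB97M-V/def2-TZVP gives electronic barriers of 39.5 kcal/mol for the 3-furyl member and 37.7 kcal/mol for the cyano member.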